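`CN(C)C(=O)c1cccc(-[n:8]2[n:3][n:2][c:7](C)[n:9]2)c1`

Which bonds have to be made and broken is read from the labels on C7, N2, N3, N8 and N9 in the reaction as drawn: `CN(C)C(=O)c1cccc(-[n:8]2[n:3][n:2][c:7](C)[n:9]2)c1>>CN(C)C(=O)c1cccc([N-:8][N+:9]#[C:7]C)c1.[N:2]#[N:3]`. As drawn, from left to right, this step is a loss of dinitrogen from a 2-substituted tetrazole to a nitrile imine. The left side is a single neutral molecule built on a five-membered tetrazole ring of four nitrogen atoms and one carbon atom, C7. At N8 the ring carries a benzene ring, which bears a dimethylamide group meta to N8; at C7 it carries a methyl group. Two ring bonds break, C7-N2 and N8-N3. The right side has two molecules. One is dinitrogen, made of N2 and N3, whose bond N2-N3 is a double bond in the drawn ring and a triple bond in the free molecule. The other is the nitrile imine, an open chain of three former ring atoms running from N8 through N9 to C7. Its N9-C7 link, C7-N9, is likewise a double bond in the drawn ring and a triple bond on the right side. The drawing joins no pair of atoms that stood apart on the left side, and the new feature of each product is its triple bond. N8 bears a negative formal charge in the chain and N9 a positive one, and the two cancel. The aryl end of the chain is thus the charged nitrogen end, and the methyl end is the carbon of the triple bond. The two reaction energies told here are taken between the separate, relaxed molecules of the two sides, as the product side's energy less the reactant side's; in this class one molecule becomes two; the level is B3LYP-D3(BJ)/def2-SVP in the gas phase, for geometries and harmonic frequencies too. For this step the calculation gives a reaction energy of 21.4 kcal/mol in electronic energy and of 16.3 kcal/mol with zero-point energy: its correction is -5.1 kcal/mol. Every vibration keeps some energy even at absolute zero, its zero-point energy; two molecules made from one have fewer vibrations together than the one had. For the 8,144 computed steps of whatever class in which one molecule becomes two, the largest with 24 non-hydrogen atoms, the median correction is -3.8 kcal/mol, four in five from -5.0 kcal/mol to -2.4 kcal/mol; without a class to go by, the estimate is the electronic reaction energy less 3.8 kcal/mol, give or take 1.4 kcal/mol. Among 274 counted steps of this class the median correction is -5.2 kcal/mol; -5.4 kcal/mol to -4.8 kcal/mol holds four in five; this step's own correction lies inside that range. The class's rule gives a further step's reaction energy with zero-point energy as its electronic reaction energy less 5.2 kcal/mol, give or take 0.4 kcal/mol, that range's farthest reach from its median; a margin here is on the correction alone, not on the reaction energy's own accuracy. Here the rule by the count of molecules yields 17.6 kcal/mol and the calculation 16.3 kcal/mol: a gap of 1.3 kcal/mol, inside that rule's margin of 1.4 kcal/mol. The class's rule, worked likewise: 21.4 kcal/mol less 5.2 kcal/mol gives 16.2 kcal/mol, 0.1 kcal/mol from the computed 16.3 kcal/mol, inside the class's margin of 0.4 kcal/mol; of the two the class's rule lands nearer.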